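`C=C[C:6]#[N+:1][O-:2].O=C/[CH:9]=[CH:4]/Cl`

The one position that varies in this series is the group on C4, and four groups are tried there: chloro, trifluoromethyl, methoxy and 2-furyl. The alkene partners are `O=C/C=C/Cl`, `O=C/C=C/C(F)(F)F`, `CO/C=C/C=O` and `O=C/C=C/c1ccco1`, and each of them meets the nitrile oxide `C=CC#[N+][O-]`.

All four members share one reaction, written here for the chloro member: `C=C[C:6]#[N+:1][O-:2].O=C/[CH:9]=[CH:4]/Cl>>C=C[C:6]1=[N:1][O:2][C@H:4](Cl)[C@H:9]1C=O`. Two bonds form. C6-C9 forms between the carbon of the nitrile oxide and the alkene carbon that bears the aldehyde group; O2-C4 forms between the oxygen of the nitrile oxide and the alkene carbon that bears the varied group. C9-C4 drops to a single bond, and C6-N1 is drawn triple in the reactant and double in the product. In every member the reacting atoms form a ring of five atoms at the transition state: C6, N1, O2, C4 and C9. The vinyl group on C6 stays as drawn in all four products.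

What differs sits directly on a reacting atom: C4, the atom that takes up the new bond to O2. The aldehyde group stays on the neighbouring carbon, C9, throughout. By the atom bound to C4, the members fall into two sets as drawn. In the trifluoromethyl and 2-furyl members, C4 carries a carbon: on the one hand a carbon with three fluorine atoms, on the other a carbon of a five-membered ring that holds one oxygen. In the chloro and methoxy members, C4 carries an atom other than carbon: a chlorine atom with nothing further on it, or an oxygen that bears a methyl group. The 2-furyl group alone brings double bonds of its own next to C4.

How high is the barrier in each member, and which other quantity changes from member to member along with it? Energies enter at this point, and barriers are counted from the separated molecules; unless something else is named they are given in electronic energy, in the gas phase, at ωB97M-V/def2-TZVP//B3LYP-D3(BJ)/def2-SVP. The calculation ranks the four members in rising order of the barrier in electronic energy above the separated molecules at ωB97M-V/def2-TZVP//B3LYP-D3(BJ)/def2-SVP in the gas phase: the trifluoromethyl member, 9.0 kcal/mol; the 2-furyl member, 11.4 kcal/mol, and the methoxy member, 11.7 kcal/mol, and the chloro member, 11.9 kcal/mol, about the same. The computed barriers span a range of 2.9 kcal/mol between the lowest and the highest value of the barrier in electronic energy above the separated molecules at ωB97M-V/def2-TZVP//B3LYP-D3(BJ)/def2-SVP in the gas phase in the series.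

Does the reaction energy change from member to member along with the barrier? The computed values stand in rising order of the reaction energy in electronic energy between the separate, relaxed molecules of the two sides at ωB97M-V/def2-TZVP//B3LYP-D3(BJ)/def2-SVP in the gas phase: the trifluoromethyl member, -48.5 kcal/mol, and the chloro member, -48.3 kcal/mol, about the same; the methoxy member, -46.4 kcal/mol; the 2-furyl member, -40.8 kcal/mol.

What of the geometry at the transition state? O2-C4 ends on the very carbon that bears the varied group. The optimised structures place the members in rising order of the length of O2-C4 at the transition state: the trifluoromethyl member, 2.17 Å; the chloro member, 2.21 Å; the methoxy member, 2.30 Å; the 2-furyl member, 2.34 Å. The other new bond ends on C9, the carbon with the aldehyde group. The geometries have C6-C9 at 2.20 Å at the transition state of the trifluoromethyl member and C6-C9 at 2.17 Å at the transition state of the methoxy member. Next come C6-C9 at 2.16 Å at the transition state of the chloro member and C6-C9 at 2.12 Å at the transition state of the 2-furyl member.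

The remaining questions are put in bond orders, and by bond order is meant the Wiberg bond order in the IAO basis, at B3LYP-D3(BJ)/def2-SVP. How far have the two new bonds come at the saddle point? The transition state is early in all four members. The two forming bonds have made 29% of their change in bond order on average at the transition state of the trifluoromethyl member, and the two forming bonds have made 29% of their change in bond order on average at the transition state of the chloro member. For the remaining members, the two forming bonds have made 27% of their change in bond order on average at the transition state of the methoxy member, and the two forming bonds have made 29% of their change in bond order on average at the transition state of the 2-furyl member.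

How evenly do the two new bonds change within each member? The members stand in rising order of the synchronicity at the transition state: the 2-furyl member, 0.82, and the methoxy member, 0.85, about the same; the chloro member, 0.91; the trifluoromethyl member, 0.99.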